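Problem. For the step `C=[C:7]=[C:3](N)[C@H:9](C)[O:2]C>>C=[C:7]([O:2]C)/[C:3](N)=[CH:9]\C`, state how high the barrier is and what the reaction energy comes to. On the convention: what follows is electronic energy at B3LYP-D3/TZVP in the gas phase wherever nothing else is named, with each barrier counted from the reactant as the data set optimised it on its own. Bond orders and charges are ours, at B3LYP-D3(BJ)/def2-SVP on the geometries of the RGD1 data set; the energies are that set's own, at B3LYP-D3/TZVP; the set assigned the saddle point to this reaction with a trained classifier, and it reports no path followed from it at a DFT level. The data set lists this step in the opposite direction: the side told here as the reactant is the one that it lists as the product, and the barrier told here is counted from the data set's own energies of the saddle point and of that side.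

Solution. Read the drawn structures side by side. In the reactant, O2 carries a methyl group and is bonded to C9, a saturated carbon that also bears a methyl group and a hydrogen. C9 is bonded to C3, which bears the amino group and is one end of an allene. C7 is the middle carbon of that allene, doubly bonded to C3 on one side and to a methylene end on the other. In the product, O2 is bonded to C7. So C9-O2 breaks and C7-O2 forms. C3-C9 rises to a double bond, and C7-C3 drops to a single bond. The double bond from C7 to the methylene end is drawn the same on both sides. One molecule gives one molecule, and the methoxy group stands two carbons from its old place. The reacting atoms O2, C9, C3 and C7 form a ring of four atoms at the transition state.

What kind of transition state is this, and how high does it lie? The forecaster reasoned that a shift of this kind with a covalent, closed-shell saddle point should be costly. It thought that charge separation could ease the cost, with positive charge expected on the three-carbon unit where C9-O2 lengthens. In the forecaster's view the amino group on C3 should stabilise that charge (probably a mistake, since an allyl-type cation carries its charge on the end carbons and C3 is the middle one), and the methyl group on C9 was thought to add to this. The forecaster pictured the methoxy oxygen as an anionic partner kept near by electrostatics. It therefore expected both carbon-oxygen distances to be long and alike, with the breaking bond expected to be the longer one. The barrier was expected to lie below that of a purely covalent shift, though the forecaster thought that unsolvated charge separation would keep it from being small.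

Now the geometry. The saddle point shows 1.89 Å for C9-O2 and 1.80 Å for C7-O2 at the transition state. On the breaking bond: the forecast of 2.15 Å for C9-O2 came out 0.26 Å too long. On the forming bond: the forecast of 2.05 Å for C7-O2 came out 0.25 Å too long.

Next, what the electrons say about the four-membered ring. A word on definitions: charges are IAO charges and bond orders are Wiberg bond orders in the IAO basis, at B3LYP-D3(BJ)/def2-SVP on the data set's geometries. The calculation gives a bond order of 0.50 for C9-O2 at the transition state and a bond order of 0.51 for C7-O2. For the carbon backbone it gives a bond order of 1.19 for C3-C9 and a bond order of 1.46 for C7-C3. On the position of the saddle point: the two forming and breaking bonds have made 49% of their change in bond order on average, and the transition state is central.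

How much charge is separated? The calculation puts -0.38 e on O2 at the transition state, 0.08 e on C9 and 0.14 e on C7.

With the geometry and the charges in hand, the height can be asked for. The calculation gives a barrier of 66.9 kcal/mol in electronic energy at B3LYP-D3/TZVP in the gas phase (above the reactant as the data set optimised it on its own). On the height: the blind forecast of 34.0 kcal/mol for the barrier in electronic energy at B3LYP-D3/TZVP in the gas phase (above the reactant as the data set optimised it on its own) came out 32.9 kcal/mol too low.

The second quantity asked for compares the two sides. An allene with a saturated ether carbon stands against a conjugated diene that bears the amino and methoxy groups. The calculation gives a reaction energy in electronic energy at B3LYP-D3/TZVP in the gas phase (between the molecules of the two sides, each as the data set optimised it on its own) that comes to -13.7 kcal/mol. For the back reaction it gives an 80.6 kcal/mol reverse barrier in electronic energy at B3LYP-D3/TZVP in the gas phase (above the product as the data set optimised it on its own).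

The answer: a barrier of 66.9 kcal/mol in electronic energy at B3LYP-D3/TZVP in the gas phase (above the reactant as the data set optimised it on its own); a reaction energy of -13.7 kcal/mol in electronic energy at B3LYP-D3/TZVP in the gas phase (between the molecules of the two sides, each as the data set optimised it on its own).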